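Let us take this one slowly, starting from the drawing. You have `C=[C:3]=[CH:5][N:4]=[C:7](C)C`. Look at what sits on the reacting atoms. C3 is the middle carbon of an allene: on one side it carries a terminal methylene end, on the other it is doubly bonded to C5. C5 bears one hydrogen and is singly bonded to N4. N4 is doubly bonded to C7, and C7 carries two methyl groups.

What has to happen to reach `C=[C:3]1[CH:5]=[N:4][C:7]1(C)C`? The two ends of the chain meet: C7-C3 forms. C5-C3 drops to a single bond, C5-N4 rises to a double bond, and C7-N4 drops to a single bond. The methylene end stays doubly bonded to C3 and is left outside the new ring; the two methyl groups stay on C7. At the saddle point the reacting atoms form a ring of four atoms.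

Now for the energies, and here you need a convention: barriers are counted from the minimum at the reactant end of the path; unless something else is named they are given in electronic energy, in the gas phase, at B3LYP-D3(BJ)/def2-SVP. The saddle point and the minima on both sides were optimised at B3LYP-D3(BJ)/def2-SVP; the other levels are single points on those geometries.

So what is open? How much does the barrier move when the dispersion term is taken away? How much does it move on going to ωB97M-V/def2-TZVP? And how high is it at each level?

Shifts come ahead of the barriers. For the dispersion term, the calculation finds that at B3LYP-D3(BJ)/def2-SVP, in electronic energy, the D3(BJ) dispersion term moves the barrier, counted from the minimum at the reactant end of the path, by 0.7 kcal/mol, which counts as about the same. What about the other level? Here set against B3LYP-D3(BJ)/def2-SVP, ωB97M-V/def2-TZVP//B3LYP-D3(BJ)/def2-SVP moves the barrier, counted from the minimum at the reactant end of the path, by 0.4 kcal/mol, which counts as about the same, both in electronic energy in the gas phase.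

Now the barriers themselves. The calculation gives a barrier in electronic energy above the minimum at the reactant end of the path at B3LYP-D3(BJ)/def2-SVP in the gas phase that comes to 36.5 kcal/mol. Next you have a barrier in electronic energy above the minimum at the reactant end of the path at B3LYP/def2-SVP//B3LYP-D3(BJ)/def2-SVP in the gas phase that comes to 37.2 kcal/mol. The third level gives a barrier in electronic energy above the minimum at the reactant end of the path at ωB97M-V/def2-TZVP//B3LYP-D3(BJ)/def2-SVP in the gas phase that comes to 36.8 kcal/mol.

And where does the ring closure end up in energy? The calculation gives a -3.6 kcal/mol reaction energy in electronic energy between the minima at the two ends of the path at B3LYP-D3(BJ)/def2-SVP in the gas phase. Beside it stands a -2.6 kcal/mol reaction energy in electronic energy between the minima at the two ends of the path at B3LYP/def2-SVP//B3LYP-D3(BJ)/def2-SVP in the gas phase. The third level gives a -7.0 kcal/mol reaction energy in electronic energy between the minima at the two ends of the path at ωB97M-V/def2-TZVP//B3LYP-D3(BJ)/def2-SVP in the gas phase.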